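`FC(F)[C:5]1=[CH:6][CH2:3][CH:8]=[CH:11][CH2:9]1>>FC(F)[c:5]1[cH:6][cH:3][cH:8][cH:11][cH:9]1.[H][H]`

`F[C:5]1=[CH:6][CH2:3][CH:8]=[CH:11][CH2:9]1>>F[c:5]1[cH:6][cH:3][cH:8][cH:11][cH:9]1.[H][H]`

As drawn, from left to right, either reaction is a loss of dihydrogen from a cyclohexa-1,4-diene to an arene.

The only difference between the two structures is the group on C5: a difluoromethyl group in the difluoromethyl member, a fluorine atom in the fluoro member. Each reactant is a six-membered carbon ring with double bonds at C6-C5 and C11-C8. C3 and C9 face each other across the ring, and each carries two hydrogens. In both members the H3-C3 bond breaks, the C9-H9 bond breaks, and the new H3-H9 bond forms: two hydrogens come off the ring as one molecule. The group sits on C5, directly next to C9, which gives up H9, and two ring bonds away from C3, which gives up H3. All six ring carbons end up in a benzene ring. The products are difluoromethylbenzene from the difluoromethyl member, fluorobenzene from the fluoro member, and dihydrogen from each.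

Gaps of 1.0 kcal/mol or less are left uncalled; one set of geometries, from the gas phase, serves both media; the zero of both barriers is the reactant at its lowest located minimum; the barriers are given in electronic energy, all of them at B3LYP-D3(BJ)/def2-SVP. The difluoromethyl member's barrier stands at 48.1 kcal/mol and the fluoro member's at 50.2 kcal/mol in the gas phase; between the two lies a gap of 2.1 kcal/mol, the difluoromethyl member being the lower. In a conductor-like polarizable continuum model of acetonitrile the calculation gives 47.6 kcal/mol for the difluoromethyl member and 50.0 kcal/mol for the fluoro member; the difluoromethyl member's is the lower by 2.4 kcal/mol. Set against the gas phase, the conductor-like model of acetonitrile moves the difluoromethyl member's barrier by -0.5 kcal/mol and the fluoro member's by -0.2 kcal/mol; the gap, the fluoro member's barrier less the difluoromethyl member's, goes from +2.1 kcal/mol to +2.4 kcal/mol: a move of 0.3 kcal/mol. Across 107 counted pairs of 71 reactions in this class, a gap moves by 0.1 kcal/mol in the median where a barrier moves by 0.3 kcal/mol (sizes alone), and by 0.2 kcal/mol or less in eight pairs of ten; the order that is called in the gas phase, in 45 pairs, stands in the conductor-like model of acetonitrile in 44, is turned round in none and is too close to call in 1; this pair is among those counted. Should a further pair of this class come up, the gap in the conductor-like model of acetonitrile is usually found within 0.2 kcal/mol of the gap in the gas phase; the barriers themselves move at least twice as far: 0.3 kcal/mol in the median against 0.1 kcal/mol; how true the continuum model is lies outside these numbers. Here the gap moves by 0.3 kcal/mol, which is beyond the allowance of 0.2 kcal/mol; the pair's order holds: the difluoromethyl member has the lower barrier in the gas phase and in the conductor-like model of acetonitrile.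

How often such an estimate holds was counted on some computed cases of the class; for further cases it may hold less often.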